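`C=C/[CH:3]=[CH:6]\[CH:2]=[CH:7]/[CH2:8]C1CCC1>>C=C[CH2:3]/[CH:6]=[CH:2]\[CH:7]=[CH:8]\C1CCC1`

`C=C/[CH:3]=[CH:6]\[CH:2]=[CH:7]/[CH2:8]c1ccc(C#N)cc1>>C=C[CH2:3]/[CH:6]=[CH:2]\[CH:7]=[CH:8]\c1ccc(C#N)cc1`

As drawn, from left to right, either reaction is a [1,5]-sigmatropic hydrogen shift.

The cyclobutyl member and the 4-cyanophenyl member share one reacting framework: a seven-carbon chain with three conjugated double bonds. From a vinyl group, the chain runs through C3, C6, C2 and C7 to C8. C3-C6 and C2-C7 are double bonds, both drawn cis, and C8 is a saturated carbon carrying H8, one further hydrogen and the varied group.

In both members, the H8-C3 bond forms and the H8-C8 bond breaks, and H8 passes from one end of the five-carbon stretch to the other. C8-C7 rises to a double bond, and C2-C6 rises to a double bond. C7-C2 drops to a single bond, and C6-C3 drops to a single bond.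

The one group that is changed stands on C8, the carbon that loses its bond to H8. In the cyclobutyl member it is a saturated four-membered carbon ring, joined to C8 through one ring carbon. In the 4-cyanophenyl member it is a benzene ring joined directly to C8, with a cyano group at the ring position opposite that link.

Each product keeps the vinyl group on C3, now a saturated carbon carrying the former H8 and one further hydrogen. Each holds a conjugated pair of double bonds, C6-C2 drawn cis and C7-C8 drawn trans, with the varied group on C8.

Either member's barrier starts from the reactant at its lowest located minimum; gaps of 1.0 kcal/mol or less are left uncalled; the level B3LYP-D3(BJ)/def2-SVP and the gas phase apply to every barrier here; one set of geometries, from B3LYP-D3(BJ)/def2-SVP, serves both kinds of energy, and the harmonic frequencies come from there too; for the free energies every molecule counts as an ideal gas at 1 atm and 298.15 K.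

For the cyclobutyl member the barrier in electronic energy is 39.7 kcal/mol, for the 4-cyanophenyl member it is 35.7 kcal/mol: the two lie 4.0 kcal/mol apart, and the 4-cyanophenyl member has the lower barrier.

In free energy the calculation gives 37.6 kcal/mol for the cyclobutyl member and 34.2 kcal/mol for the 4-cyanophenyl member; the 4-cyanophenyl member's is the lower by 3.4 kcal/mol.

The cyclobutyl member's barrier moves by -2.1 kcal/mol from electronic energy to free energy, the 4-cyanophenyl member's by -1.5 kcal/mol; the gap, the 4-cyanophenyl member's barrier less the cyclobutyl member's, goes from -4.0 kcal/mol to -3.4 kcal/mol: a move of 0.6 kcal/mol.

For the 243 pairs counted in this class, which 139 reactions make up, 1.7 kcal/mol is the median size of a barrier's move and 0.3 kcal/mol that of a gap's; eight of ten gaps move by 0.7 kcal/mol or less; 113 of the pairs have a gap that is called in electronic energy: in free energy the order is kept in 102 of these, turned round in none and too close to call in 11; this pair is among those counted.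

If a further pair of this class is in question, carry the gap over from electronic energy to free energy unchanged and allow 0.7 kcal/mol, which covers eight cases of ten; a single barrier is another matter: its median move, 1.7 kcal/mol, is at least twice the gap's, 0.3 kcal/mol; these numbers leave aside how near the harmonic treatment comes to the truth.

The gap of this pair moves by 0.6 kcal/mol, which lies within the 0.7 kcal/mol that covers eight cases of ten; the pair's order holds: the 4-cyanophenyl member has the lower barrier in electronic energy and in free energy.

How often such an estimate holds was counted on some computed cases of the class; for further cases it may hold less often.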